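`Cl[C:2]1=[CH:4]CC[CH:7]=[CH:5]1.N#C[C:3]#[C:6]C#N>>N#C[C:3]1=[C:6](C#N)[C@@H:7]2CC[C@H:4]1[C:2](Cl)=[CH:5]2`

`C[C:2]1=[CH:4]CC[CH:7]=[CH:5]1.N#C[C:3]#[C:6]C#N>>C[C:2]1=[CH:5][C@@H:7]2CC[C@H:4]1[C:3](C#N)=[C:6]2C#N`

The pair shown is made of two reactions of a single class: each time, from left to right as drawn, a Diels-Alder reaction with an alkyne as the dienophile.

The single change between the two structures is the group on C2: a chlorine atom in the chloro member, a methyl group in the methyl member. On the left-hand side of each reaction stand two molecules. One is a six-membered carbocycle with the double bonds C4-C2 and C5-C7, linked through the single bond C2-C5, and with two methylene carbons closing the ring between C4 and C7. The other is an alkyne with the triple bond C3-C6 and a cyano group on each of these two carbons. On the right-hand side stands one bicyclic molecule, and the bonds named here are those of both members. Two bonds form, C4-C3 and C7-C6, and a new six-membered ring closes through C3, C4, C2, C5, C7 and C6. C2-C5 rises to a double bond. C4-C2 drops to a single bond, and C5-C7 drops to a single bond. C3-C6 is a triple bond on the left and a double bond on the right. On both sides the changed group sits on C2, an atom whose bonds to C4 and C5 change, and C2 is next to C4, where the new bond C4-C3 forms. C7, the other atom with a new bond, stands two bonds from C2, by way of C5.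

The four reaction energies are electronic energies, computed for the gas phase; the four numbers rest on the structures optimised at B3LYP-D3(BJ)/def2-SVP; a reaction energy is, for both members, the difference between the separate, relaxed molecules of the two sides, left-hand side subtracted from right-hand side; two reaction energies within 1.0 kcal/mol of each other are too close to call; otherwise the more negative one is named as the lower.

The chloro member's reaction energy at B3LYP-D3(BJ)/def2-SVP amounts to -55.2 kcal/mol, the methyl member's to -57.7 kcal/mol; the difference comes to 2.5 kcal/mol, and the lower value belongs to the methyl member.

For the reaction energy at ωB97M-V/def2-TZVP the calculation returns -59.6 kcal/mol for the chloro member and -62.3 kcal/mol for the methyl member, so that the methyl member lies 2.7 kcal/mol lower.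

Run the methyl member's reaction forwards and the chloro member's backwards, on paper: the energy of that exchange is the methyl member's reaction energy less the chloro member's.

On going from B3LYP-D3(BJ)/def2-SVP to ωB97M-V/def2-TZVP the reaction energy of the chloro member shifts by -4.4 kcal/mol, the one of the methyl member by -4.6 kcal/mol; with its sign, the difference is -2.5 kcal/mol before and -2.7 kcal/mol after the change, 0.2 kcal/mol apart.

For 112 counted pairs from 157 reactions of the class, a reaction energy shifts by 2.5 kcal/mol in the median, a difference by 0.5 kcal/mol (sizes only); eight in ten differences change by 1.4 kcal/mol at most; ranking is possible at B3LYP-D3(BJ)/def2-SVP for 92 pairs: at ωB97M-V/def2-TZVP the ranking comes out the same in 81, opposite in none, too close to call in 11; this pair is one of the pairs counted for the class.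

On a further pair from this class, the difference at ωB97M-V/def2-TZVP can be put equal to the one at B3LYP-D3(BJ)/def2-SVP, a rule that is off by 1.4 kcal/mol or less eight times out of ten; in 81 of the 92 ranked pairs the lower member stays the same; a difference changes by 0.5 kcal/mol in the median, a reaction energy on its own shifts by 2.5 kcal/mol: at least twice as much; the 1.4 kcal/mol reflects how the differences scatter, not how accurate either level is.

Held against that rule, this pair's difference changes by 0.2 kcal/mol, within the rule's 1.4 kcal/mol; at B3LYP-D3(BJ)/def2-SVP as at ωB97M-V/def2-TZVP, the lower reaction energy belongs to the methyl member.

How often such an estimate holds was counted on some computed cases of the class; for further cases it may hold less often.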